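How high is the climb for this step, and how far have its bonds changed at the saddle point?

Let us begin with the drawn structures: `C1CC([CH2:3]1)COc1cncc(C#Cc2ccccc2)c1.C1(=O)c2c(cccc2)C([N:7]1[O:5])=O>>[C@H]1([CH:3]CC1)COc1cncc(c1)C#Cc1ccccc1.c1c2C([N:7](C(c2ccc1)=O)[OH:5])=O`. On the left stands the substrate, a four-membered carbon ring joined through a methylene group and an ether oxygen to a pyridine ring, and that pyridine ring bears an alkyne capped by a phenyl ring. Its partner is the phthalimide oxyl, with O5 on the imide nitrogen N7. In the substrate, H3 sits on C3, a ring carbon bonded to the ring carbon that carries the side chain. On the right, the former H3 sits on O5, and C3 is a radical centre. So C3-H3 breaks and H3-O5 forms.

As drawn, the step is a hydrogen atom transfer to the phthalimide N-oxyl radical.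

What can be reasoned from the drawing alone? The forecaster had the drawings, the changing bonds, the method and the questions, and no number. The forecaster reasoned that the new radical at C3 would get no conjugation from the ether oxygen or from the pyridine and alkyne system. The forecaster thought that the ring should give C3-H3 more s character and should make the radical centre harder to planarise, so this bond should be stronger than in an ordinary secondary alkane. The forecaster expected a weak oxygen-hydrogen bond in the N-hydroxy imide, and it expected the step to be uphill on that account. The forecaster argued that the barrier should exceed that energy cost. It thought that the electrophilic oxyl should draw charge from the hydrogen at the transition state and should help the barrier a little. The forecaster reasoned that an uphill step should place the hydrogen closer to O5 than to C3 in the transition structure.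

A word on the energies: the scale is gas-phase electronic energy, from the complex of both partners. The origin of both energies and geometries is a neural network potential named OrbMol v2. The potential was trained to match ωB97M-V/def2-TZVPD. Each electronic energy carries a correction from a small network trained on related steps at the potential's target DFT level.

Take the balance of the step: it has an energy change of 16.1 kcal/mol between the two end minima, with the products still together as one complex. For the climb itself, the computation gives a 27.4 kcal/mol barrier. The blind forecast of 20.0 kcal/mol for the barrier was 7.4 kcal/mol too low. Only one starting conformer and arrangement of the partners was followed.

Now the geometry. Inside the phthalimide oxyl, the optimised structures have N7-O5 measuring 1.25 Å in the path's first minimum, N7-O5 measuring 1.33 Å in the transition state and N7-O5 measuring 1.36 Å at the end of the path. On the carbon side, the substrate has C3-H3 measuring 1.09 Å at the start of the path and C3-H3 measuring 1.35 Å in the transition state. The forecast of 1.35 Å for C3-H3 was right to the printed digit. On the oxygen side, the computed geometry has an H3-O5 separation of 0.98 Å at the end of the path and H3-O5 measuring 1.19 Å in the transition state. The guess of 1.20 Å for H3-O5 proved 0.01 Å too long. Electronic energies contain no zero-point energy, while a hydrogen moves in this step. A hydrogen bond that is not drawn joins the former H3 to a bridging oxygen at the end.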